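At the reactant end of the path lies a molecule with one six-membered ring. Drawn with its labels, it is `CC(C)C[C:3]1=[C:6](Cl)[CH2:7][O:2][C:4](=O)[CH2:9]1`. Walking round the ring from the double bond, one meets C3, C6, C7, O2, C4 and C9, and C9 is joined back to C3. C3 and C6 share the double bond. C3 carries the isobutyl group and C6 carries the chlorine. C7 is a methylene group bound to O2. C4 is the carbonyl carbon of the ester group, bound to O2 and to C9, and C9 is the other methylene group of the ring.

What does the step do to this ring? As drawn, it runs `CC(C)C[C:3]1=[C:6](Cl)[CH2:7][O:2][C:4](=O)[CH2:9]1>>CC(C)C[C:3]([C:6](Cl)=[CH2:7])=[CH2:9].O=[C:4]=[O:2]`. As drawn, from left to right, this step is a retro-hetero-Diels-Alder loss of carbon dioxide from a 3,6-dihydro-2-pyranone to a diene.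

Which bonds have to change? Two ring bonds break, C9-C4 and C7-O2. C4 and O2 leave as carbon dioxide, `O=[C:4]=[O:2]`, and O2-C4 rises to a double bond. The four carbons C9, C3, C6 and C7 stay joined as the diene `[CH2:7]=[C:6](Cl)[C:3](=[CH2:9])CC(C)C`: C9-C3 rises to a double bond, C6-C7 rises to a double bond, and C3-C6 drops to a single bond. The drawing names these changes. Where on the path they happen, and in what sequence, is for the path itself to say.

Where do the two breaking bonds stand at the opening of the stretch in which the bonds change? The terms of the account come in here. The level is B3LYP-D3(BJ)/def2-SVP in the gas phase and the energies are given in electronic energy, unless something else is named; a barrier is counted from the minimum at the reactant end of the path. Bond orders are Wiberg bond orders in the IAO basis. The atom pairs to look at are C9 with C4 and C7 with O2. At 1% of the stretch of the path in which the bonds change the electronic energy at B3LYP-D3(BJ)/def2-SVP in the gas phase is 12.5 kcal/mol above the minimum at the reactant end of the path, with C9-C4 at 1.53 Å (bond order 0.94), C7-O2 at 1.58 Å (0.86).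

Where does the transition state lie? The transition state comes at 51% of the stretch of the path in which the bonds change. Judged by how far the bond changes have come, the transition state is central. At that saddle point the same two atom pairs are the ones to read. At 51% of the stretch of the path in which the bonds change the electronic energy at B3LYP-D3(BJ)/def2-SVP in the gas phase is 40.8 kcal/mol above the minimum at the reactant end of the path, with C9-C4 at 1.76 Å (bond order 0.62), C7-O2 at 2.18 Å (0.29).

How high is that saddle point? The climb comes out as a barrier of 40.8 kcal/mol in electronic energy above the minimum at the reactant end of the path at B3LYP-D3(BJ)/def2-SVP in the gas phase. Beside it stands a barrier of 45.8 kcal/mol in electronic energy above the minimum at the reactant end of the path at ωB97M-V/def2-TZVP//B3LYP-D3(BJ)/def2-SVP in the gas phase.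

With the height settled, what of the sequence? Do the two ring bonds break together or one after the other? Along the path the bonds change in one stage. Along the path C7-O2 changes before C9-C4. The midpoint of each bond's change is the place to read next. C7-O2 is half changed at 40% of the stretch of the path in which the bonds change, and C9-C4 is half changed at 60% of that stretch.

Past the saddle point the eye goes back to the same two distances, now at the closing edge of the stretch. At 97% of the stretch of the path in which the bonds change the electronic energy at B3LYP-D3(BJ)/def2-SVP in the gas phase is 19.1 kcal/mol above the minimum at the reactant end of the path, with C9-C4 at 2.33 Å (bond order 0.09), C7-O2 at 2.49 Å (0.02). The point at 97% of that stretch is not the path's end: its energy stands 19.9 kcal/mol above the minimum at the product end of the path. The calculation gives a reaction energy of -0.8 kcal/mol in electronic energy between the minima at the two ends of the path at B3LYP-D3(BJ)/def2-SVP in the gas phase.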